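`[F-:5].C=C[CH2:2][Br:1]`

Look at the bonds before anything else: F5-C2 is the new bond, and C2-Br1 is the bond that breaks. Nothing else on the drawing changes.

Here is the whole reaction with its labels: `[F-:5].C=C[CH2:2][Br:1]>>C=C[CH2:2][F:5].[Br-:1]`. One reactant is a bare fluoride ion, `[F-:5]`, carrying the negative charge. The other is `C=C[CH2:2][Br:1]`, where C2 is a methylene carbon. On one side C2 holds the bromine Br1, on the other it is joined to a vinyl group. The products are `C=C[CH2:2][F:5]` and `[Br-:1]`, so the negative charge that began on F5 ends on Br1. The carbon-carbon double bond is drawn the same on both sides of the arrow.

What do you want to know now? Three things. Where on the path does the transition state lie? How high is it? And how far has each of the two bonds come at the points we stop at?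

Two conventions come ahead of the numbers. On the bonds, by bond order is meant the Wiberg bond order in the IAO basis. On the energies, energies are given in electronic energy at B3LYP-D3(BJ)/ma-def2-SVP (with p functions on hydrogen) in a conductor-like polarizable continuum model of acetonitrile, unless something else is named, and a barrier is counted from the complex of the two partners; the geometries were optimised in that medium too.

Start at the reactant end and keep your eyes on C2 and its two partners, the incoming F5 and the outgoing Br1. How long are the two contacts there, and what has the system paid? In the calculation, at 3% of the stretch of the path in which the bonds change the electronic energy at B3LYP-D3(BJ)/ma-def2-SVP (with p functions on hydrogen) in a conductor-like polarizable continuum model of acetonitrile is 6.2 kcal/mol above the complex of the two partners, with F5-C2 at 2.56 Å (bond order 0.05), C2-Br1 at 2.15 Å (0.80).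

Does the path pause anywhere on its way across? According to the computed profile, the path has a single stage.

Then where is the top? You find that the transition state lies at 37% of the stretch of the path in which the bonds change. Read on the scale of the bonds themselves, judged by how far the bond changes have come, the transition state is early.

Now ask of each bond where it passes its own midpoint. For the carbon-bromine bond, C2-Br1 is half changed at 41% of the stretch of the path in which the bonds change. For the carbon-fluorine bond, F5-C2 is half changed at 62% of that stretch.

Move on beyond both of those marks, toward the product end, and look again at the same three atoms. What are the two distances at C2 now, what bond orders go with them, and where does the energy stand? The optimised path has it that at 77% of the stretch of the path in which the bonds change the electronic energy at B3LYP-D3(BJ)/ma-def2-SVP (with p functions on hydrogen) in a conductor-like polarizable continuum model of acetonitrile is 0.0 kcal/mol above the complex of the two partners, with F5-C2 at 1.75 Å (bond order 0.58), C2-Br1 at 2.80 Å (0.13).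

That leaves the height of the top. How much does the complex of fluoride and the allyl bromide have to pay? On the path's own energy scale the answer is a 10.1 kcal/mol barrier in electronic energy above the complex of the two partners at B3LYP-D3(BJ)/ma-def2-SVP (with p functions on hydrogen) in a conductor-like polarizable continuum model of acetonitrile. A second functional, applied to the same geometries, yields an 11.6 kcal/mol barrier in electronic energy above the complex of the two partners at ωB97M-V/def2-TZVP//B3LYP-D3(BJ)/ma-def2-SVP (with p functions on hydrogen) in a conductor-like polarizable continuum model of acetonitrile.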